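`C[Si](C)(C)[C@H:1]1[C:6](=O)[CH:5]=[C:9]1C(F)F`

Reading the drawing, for later. C1 carries the trimethylsilyl group and one hydrogen. Its two ring neighbours are C6, the carbonyl carbon, and C9, which carries the difluoromethyl group. C5 has one hydrogen and sits between C6 and C9, double-bonded to C9. So the two substituted carbons, C1 and C9, are directly bonded.

The step as drawn: `C[Si](C)(C)[C@H:1]1[C:6](=O)[CH:5]=[C:9]1C(F)F>>C[Si](C)(C)/[CH:1]=[C:9](/C(F)F)[CH:5]=[C:6]=O`. The reactant ring has four members, and the product has no ring. Comparing the two sides atom by atom: C6-C1 breaks. C9-C1 rises to a double bond. C6-C5 rises to a double bond too, and C5-C9 drops to a single bond. The carbonyl oxygen stays on C6.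

As drawn, from left to right, this step is an electrocyclic ring opening of a cyclobutenone to a vinylketene.

Things to settle for this one saddle point: how high is it? Counted from which minimum? How far does the number move when the level of theory changes on the same structures? And what does a continuum solvent do to it?

Conventions first: barriers are counted from the reactant at its lowest located minimum; unless something else is named they are given in electronic energy, in the gas phase, at ωB97M-V/def2-TZVP//B3LYP-D3(BJ)/def2-SVP. On that count the calculation finds a barrier in electronic energy above the reactant at its lowest located minimum at ωB97M-V/def2-TZVP//B3LYP-D3(BJ)/def2-SVP in the gas phase that comes to 25.8 kcal/mol.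

The same saddle point also carries a barrier in electronic energy above the minimum at the reactant end of the path at ωB97M-V/def2-TZVP//B3LYP-D3(BJ)/def2-SVP in the gas phase that comes to 25.7 kcal/mol.

Now the level. What do other levels make of the same structures? Keeping the structures of the saddle point and of the minima on both sides as B3LYP-D3(BJ)/def2-SVP gave them, the barrier in electronic energy above the reactant at its lowest located minimum in the gas phase is 23.9 kcal/mol at B3LYP-D3(BJ)/def2-SVP, 25.0 kcal/mol at B3LYP/6-31G(d), 27.8 kcal/mol at M06-2X/6-31G(d), 26.9 kcal/mol at PBE0-D3(BJ)/def2-SVP and 25.8 kcal/mol at ωB97M-V/def2-TZVP. Each of these can be put against the geometry's own level as a shift. Going from B3LYP-D3(BJ)/def2-SVP to B3LYP/6-31G(d)//B3LYP-D3(BJ)/def2-SVP, in electronic energy in the gas phase, raises the barrier, counted from the reactant at its lowest located minimum, by 1.1 kcal/mol. Next, going from B3LYP-D3(BJ)/def2-SVP to M06-2X/6-31G(d)//B3LYP-D3(BJ)/def2-SVP, in electronic energy in the gas phase, raises the barrier, counted from the reactant at its lowest located minimum, by 3.9 kcal/mol. And for the third comparison, going from B3LYP-D3(BJ)/def2-SVP to PBE0-D3(BJ)/def2-SVP//B3LYP-D3(BJ)/def2-SVP, in electronic energy in the gas phase, raises the barrier, counted from the reactant at its lowest located minimum, by 2.9 kcal/mol.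

Last come the solvent shifts. Going from the gas phase to a conductor-like polarizable continuum model of acetonitrile at B3LYP-D3(BJ)/def2-SVP, in electronic energy, raises the barrier, counted from the reactant at its lowest located minimum, by 1.1 kcal/mol. Beside it, going from the gas phase to the SMD (solvation model based on density) continuum model of acetonitrile at B3LYP-D3(BJ)/def2-SVP, in electronic energy, raises the barrier, counted from the reactant at its lowest located minimum, by 1.2 kcal/mol. Then comes the second pair. Going from the gas phase to a conductor-like polarizable continuum model of toluene at B3LYP-D3(BJ)/def2-SVP, in electronic energy, moves the barrier, counted from the reactant at its lowest located minimum, by 0.6 kcal/mol, which counts as about the same. Beside it, going from the gas phase to the SMD (solvation model based on density) continuum model of toluene at B3LYP-D3(BJ)/def2-SVP, in electronic energy, moves the barrier, counted from the reactant at its lowest located minimum, by 1.0 kcal/mol, which counts as about the same.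

Where does the step lead? The step ends on a reaction energy of -0.9 kcal/mol in electronic energy between the minima at the two ends of the path at B3LYP-D3(BJ)/def2-SVP in the gas phase. The same step carries a reaction energy of 0.5 kcal/mol in electronic energy between the minima at the two ends of the path at ωB97M-V/def2-TZVP//B3LYP-D3(BJ)/def2-SVP in the gas phase.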